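`COc1cccc([C:8](=[O:6])[C:1](C)(C)[C:5](=[O:2])[O-:3])c1`

Look at the anion on the left before anything else. C5 is a carboxylate carbon, with O2 double-bonded to it and the formal negative charge on O3. C5 is bonded to C1, and C1 also carries two methyl groups. The remaining neighbour of C1 is C8, a ketone carbon bearing O6, and C8 also carries a benzene ring with a methoxy group meta to it. Here is the step as drawn: `COc1cccc([C:8](=[O:6])[C:1](C)(C)[C:5](=[O:2])[O-:3])c1>>COc1cccc([C:8]([O-:6])=[C:1](C)C)c1.[C:5](=[O:2])=[O:3]`.

Which bonds must change? C1-C5 breaks. O3-C5 rises to a double bond, and C5 leaves as carbon dioxide. C1-C8 rises to a double bond, C8-O6 drops to a single bond, and the negative charge stands on O6 in the product.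

The step drawn here, read from left to right, is a loss of carbon dioxide from a beta-keto carboxylate.

So how high is the barrier of this step? Does it stay one number when you change the kind of energy you quote? And where do you start counting? Those are your questions.

You need a convention before any energy: unless something else is named, barriers are counted from the reactant at its lowest located minimum and given in electronic energy, in a conductor-like polarizable continuum model of water, at ωB97M-V/def2-TZVP//B3LYP-D3(BJ)/ma-def2-SVP (with p functions on hydrogen); the geometries were optimised in that medium too. Start with the bare electronic energy, where the saddle point stands at a 26.2 kcal/mol barrier in electronic energy above the reactant at its lowest located minimum at ωB97M-V/def2-TZVP//B3LYP-D3(BJ)/ma-def2-SVP (with p functions on hydrogen) in a conductor-like polarizable continuum model of water. Next comes a 23.4 kcal/mol barrier in electronic energy with zero-point energy above the reactant at its lowest located minimum at ωB97M-V/def2-TZVP//B3LYP-D3(BJ)/ma-def2-SVP (with p functions on hydrogen) in a conductor-like polarizable continuum model of water. What about enthalpy? You get a 24.0 kcal/mol barrier in enthalpy above the reactant at its lowest located minimum at ωB97M-V/def2-TZVP//B3LYP-D3(BJ)/ma-def2-SVP (with p functions on hydrogen) in a conductor-like polarizable continuum model of water. And free energy? The harmonic treatment brings you to a 21.6 kcal/mol barrier in free energy (harmonic, 1 atm) above the reactant at its lowest located minimum at ωB97M-V/def2-TZVP//B3LYP-D3(BJ)/ma-def2-SVP (with p functions on hydrogen) in a conductor-like polarizable continuum model of water.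

The treatment of low modes after Grimme gives each vibration an entropy between that of a harmonic oscillator and that of a free rotor, nearer the rotor the softer the vibration, while zero-point energy and enthalpy stay harmonic. Use it, and the count comes to a 22.2 kcal/mol barrier in free energy (low modes after Grimme, 1 atm) above the reactant at its lowest located minimum at ωB97M-V/def2-TZVP//B3LYP-D3(BJ)/ma-def2-SVP (with p functions on hydrogen) in a conductor-like polarizable continuum model of water.

What does the standard state do? The harmonic count, moved to the other standard state, stands at a 21.6 kcal/mol barrier in free energy (harmonic, 1 M) above the reactant at its lowest located minimum at ωB97M-V/def2-TZVP//B3LYP-D3(BJ)/ma-def2-SVP (with p functions on hydrogen) in a conductor-like polarizable continuum model of water. The low-mode count stands at a 22.2 kcal/mol barrier in free energy (low modes after Grimme, 1 M) above the reactant at its lowest located minimum at ωB97M-V/def2-TZVP//B3LYP-D3(BJ)/ma-def2-SVP (with p functions on hydrogen) in a conductor-like polarizable continuum model of water.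

Now the starting point. You begin from one anion, so there is no complex of two partners to count from. Where else can the count begin? The path has its own end on the reactant side, and the saddle point stands at a 26.2 kcal/mol barrier in electronic energy above the minimum at the reactant end of the path at ωB97M-V/def2-TZVP//B3LYP-D3(BJ)/ma-def2-SVP (with p functions on hydrogen) in a conductor-like polarizable continuum model of water.

Where does the step lead?

The step shows a reaction energy of 24.1 kcal/mol in electronic energy between the minima at the two ends of the path at B3LYP-D3(BJ)/ma-def2-SVP (with p functions on hydrogen) in a conductor-like polarizable continuum model of water.

The step has a reaction energy of 24.4 kcal/mol in electronic energy between the minima at the two ends of the path at ωB97M-V/def2-TZVP//B3LYP-D3(BJ)/ma-def2-SVP (with p functions on hydrogen) in a conductor-like polarizable continuum model of water.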